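Drawn as `C/[N+:9]([O-:2])=[CH:5]/c1cccs1`, the dipole has a 2-thienyl ring on C5, and N9 bears a methyl group and O2. In `CC/[CH:5]=[N+:9](/C)[O-:2]` an ethyl group stands on the same carbon, and the rest of the dipole is unchanged. The partner in both cases is `C[C:4](CC#N)=[CH2:7]`, whose double bond joins C4, which carries a methyl and a cyanomethyl group, to the terminal methylene C7. The step for the 2-thienyl member is drawn as `C/[N+:9]([O-:2])=[CH:5]/c1cccs1.C[C:4](CC#N)=[CH2:7]>>C[N:9]1[O:2][CH2:7][C@:4](C)(CC#N)[C@@H:5]1c1cccs1`. Two bonds form, C5-C4 and O2-C7, so a five-membered ring closes; C5-N9 drops to a single bond, and C4-C7 drops to a single bond. The one change therefore stands directly on C5, an atom that forms a new bond.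

The forecaster reasoned that the 2-thienyl ring would be conjugated with the dipole and that part of this conjugation would be given up with C5 turning tetrahedral at the transition state. It reasoned that this loss would add to the distortion cost of that member. The forecaster thought that the ring would also give a tighter complex with the alkene and a lower starting point for the barrier. The forecaster assumed that the conjugated dipole would recover only part of this at the transition state, with an alkene close to neutral. The forecaster argued that the ethyl group would give up no conjugation at C5. The forecaster concluded that the ethyl member would have the lower barrier, and it guessed the size of the gap.

What follows is electronic energy at ωB97M-V/def2-TZVP on geometries from B3LYP-D3(BJ)/def2-SVP in the gas phase, with each barrier counted from the complex of the two partners, wherever nothing else is named. The blind forecast that the ethyl member would have the lower barrier holds: the barrier in electronic energy above the complex of the two partners at ωB97M-V/def2-TZVP//B3LYP-D3(BJ)/def2-SVP in the gas phase for the ethyl member, 24.9 kcal/mol, is lower than that for the 2-thienyl member, 27.6 kcal/mol. On the size of the difference, the blind forecast of 1.5 kcal/mol for the gap by which the ethyl member would lie below the other, both barriers taken in electronic energy above the complex of the two partners at ωB97M-V/def2-TZVP//B3LYP-D3(BJ)/def2-SVP in the gas phase, came out 1.2 kcal/mol too small, which counts as a hit. In the calculation, the barrier in electronic energy above the complex of the two partners at ωB97M-V/def2-TZVP//B3LYP-D3(BJ)/def2-SVP in the gas phase of the 2-thienyl member lies 2.7 kcal/mol above that of the ethyl member. For comparison, the ethyl member has a barrier of 21.0 kcal/mol in electronic energy above the complex of the two partners at B3LYP-D3(BJ)/def2-SVP in the gas phase for the ethyl member. The 2-thienyl member has a barrier of 25.1 kcal/mol in electronic energy above the complex of the two partners at B3LYP-D3(BJ)/def2-SVP in the gas phase for the 2-thienyl member.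

The transition state of each member comes next, one forming bond at a time. By bond order is meant the Wiberg bond order in the IAO basis, at B3LYP-D3(BJ)/def2-SVP. At C5-C4, the bond on the changed carbon, the two members are about the same in the C5-C4 distance and the share of its change in bond order that C5-C4 has made, all at the transition state. The other new bond is O2-C7, at the opposite end of the dipole. O2-C7 at the transition state of the ethyl member, 2.05 Å, is longer than that bond at the transition state of the 2-thienyl member, 1.96 Å. The share of its change in bond order that O2-C7 has made at the transition state of the ethyl member, 42%, is smaller than that at the transition state of the 2-thienyl member, 48%. Within the 2-thienyl member, O2-C7 and C5-C4 are about equally far along at the transition state of the 2-thienyl member. For the position along the path, the transition state is central in both members. Turning to where the step ends, the reaction energy in electronic energy between the minima at the two ends of the path at ωB97M-V/def2-TZVP//B3LYP-D3(BJ)/def2-SVP in the gas phase for the ethyl member, -21.5 kcal/mol, is lower than that for the 2-thienyl member, -14.0 kcal/mol.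

How do the distances at the transition state go with the barrier in this pair?

In this pair the lower barrier in electronic energy above the complex of the two partners at ωB97M-V/def2-TZVP//B3LYP-D3(BJ)/def2-SVP in the gas phase goes with the longer O2-C7 distance at the transition state.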